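The reactant `[O:8]=[C:5](O)C[C:4](O)(O)[CH2:3][OH:2]` is an open chain. At one end stands a carboxylic acid group, whose carbon C5 carries a hydroxyl group and the doubly bonded oxygen O8. A methylene group joins C5 to C4, a carbon that bears two hydroxyl groups. C4 is also bonded to the hydroxymethyl carbon C3, and C3 holds the oxygen O2 with its hydrogen H2. With labels the step is written `O[C:5](C[C:4](O)(O)[CH2:3][OH:2])=[O:8]>>O[C:5]1([OH:8])C[C:4]1(O)O.[O:2]=[CH2:3]`.

Four bonds change as drawn. C4-C5 forms, and a ring of three carbon atoms closes. O8-H2 forms. C4-C3 breaks and O2-H2 breaks, which sets C3 and O2 free as `C=O`. The other product is `O[C:5]1([OH:8])C[C:4]1(O)O`, in which C4 and C5 each carry two hydroxyl groups. The reacting atoms make up a ring of six in the transition state.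

What would one expect from these structures alone? The forecaster reasoned that the two hydroxyl groups on C4 would make this carbon a reluctant nucleophile. It reasoned that the hydroxyl group on C5 would leave the acid carbon only moderately electrophilic. The forecaster held that the cost of building the small ring would be paid during the closure, and it expected a high barrier on that account. The transition state was expected to come late, close in shape to the ring product. On the sequence, the forecaster argued that C4-C3 should give way before O2-H2, since O8 would accept the hydrogen only once electron density had gathered at C4. The forecaster pictured all of this passing through one transition state, so that the path would run in one stage.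

Two conventions are needed for the walk along the path. For the energies, barriers are counted from the minimum at the reactant end of the path; unless something else is named they are given in electronic energy, in the gas phase, at B3LYP-D3(BJ)/def2-SVP. For the bonds, the bond orders are of Wiberg's kind, in the IAO basis and the charges are IAO charges.

The place to look in the middle of the stretch is the hydrogen H2 between its two oxygen atoms, and beside it the two bonds at C4: at 49% of the stretch of the path in which the bonds change the electronic energy at B3LYP-D3(BJ)/def2-SVP in the gas phase is 78.2 kcal/mol above the minimum at the reactant end of the path, with C4-C5 at 2.04 Å (bond order 0.23), O8-H2 at 1.04 Å (0.64), C4-C3 at 2.19 Å (0.48), O2-H2 at 1.55 Å (0.21). Where is the top of the path? The calculation places it a little beyond this point: the transition state lies at 58% of the stretch of the path in which the bonds change. On its position, the blind forecast that the transition state would be late holds: judged by how far the bond changes have come, the transition state is late.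

How high is that top? The calculation gives a barrier of 79.6 kcal/mol in electronic energy above the minimum at the reactant end of the path at B3LYP-D3(BJ)/def2-SVP in the gas phase. A single-point energy on the same geometries gives a barrier of 86.0 kcal/mol in electronic energy above the minimum at the reactant end of the path at ωB97M-V/def2-TZVP//B3LYP-D3(BJ)/def2-SVP in the gas phase. On the height, the blind forecast of 55.0 kcal/mol for the barrier in electronic energy above the minimum at the reactant end of the path at B3LYP-D3(BJ)/def2-SVP in the gas phase came out 24.6 kcal/mol too low.

What remains to be looked at is the ring closure and the departing fragment near the product end, where at 98% of the stretch of the path in which the bonds change the electronic energy at B3LYP-D3(BJ)/def2-SVP in the gas phase is 69.0 kcal/mol above the minimum at the reactant end of the path, with C4-C5 at 1.61 Å (bond order 0.78), O8-H2 at 0.97 Å (0.81), C4-C3 at 2.68 Å (0.04), O2-H2 at 1.93 Å (0.05).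

Do the bonds change one after the other? For the hydrogen and the ring bond the calculation gives an answer: along the path O8-H2 changes before C4-C5. On the pair that the forecaster singled out, the blind forecast that C4-C3 would change before O2-H2 along the path has the numbers leaning against it: the bond orders in the middle of the stretch put O2-H2 ahead, though the lead is not wide enough on every measure for a firm call. On the shape of the path as a whole, the forecast that the path would run in one stage holds: along the path the bonds change in one stage.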